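In `C[C:9]1=[C:4](C2CCC2)[CH2:7][C:3](=O)[O:2][CH2:1]1>>C[C:9]([C:4](C1CCC1)=[CH2:7])=[CH2:1].O=[C:3]=[O:2]`, two bonds have to be broken, C7-C3 and C1-O2, and none has to be made between atoms that start unbonded. The reactant is a cyclic ester with a six-membered ring. The ring oxygen O2 is bonded to the carbonyl carbon C3 and to the methylene carbon C1. C3 is also bonded to the other ring methylene, C7, and carries the carbonyl oxygen outside the ring. C1 is attached to C9 and C7 to C4, and these two carbons share the ring's carbon-carbon double bond. A methyl group sits on C9 and a cyclobutyl group on C4. The ring comes apart at two places, and C3 leaves with both of its oxygens as carbon dioxide, in which O2-C3 rises to a double bond. The four carbons left behind make up a diene: C7-C4 and C9-C1 rise to double bonds, C4-C9 drops to a single bond, and C1 and C7 are now its two methylene ends.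

Of this reaction's class 45 reactions are computed by us and summarised on a card (the numbers of one class's reactions, counted together); each is, as drawn, a retro-hetero-Diels-Alder loss of carbon dioxide from a 3,6-dihydro-2-pyranone to a diene; all of them start from a 3,6-dihydro-2-pyranone with groups at positions 4 and 5, neither of them an aryl or hetaryl group; they have 9 to 12 non-hydrogen atoms in all. Energies are electronic energies at ωB97M-V/def2-TZVP//B3LYP-D3(BJ)/def2-SVP in the gas phase; a barrier counts from the minimum at the reactant end of the path. Half of the card's barriers lie under 45.3 kcal/mol, half over it; the middle eight tenths reach from 36.4 kcal/mol to 50.5 kcal/mol. The card checks itself: one member is left out and estimated by the median of the rest, and so each in turn; the mean miss is 3.3 kcal/mol, and 58% of the members are met within two kcal/mol. For this reaction the estimate, the median of the other members, is 45.4 kcal/mol. 43.7 kcal/mol is the barrier from this reaction's own calculation. Among the card's barriers this one lies inside the span that holds eight of ten. Estimate and calculation lie 1.7 kcal/mol apart, the estimate too high; on the mean the card errs by 3.3 kcal/mol, so this miss is the smaller. At the saddle point, for C7-C3 the card's middle eight tenths run from 1.69 Å to 1.80 Å, the card's estimate is 1.75 Å, the calculated length 1.72 Å; for C1-O2 the card's middle eight tenths run from 2.14 Å to 2.22 Å, the card's estimate is 2.18 Å, the calculated length 2.24 Å.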